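The bonds to be made and broken in `COC(=O)c1ccc([CH2:7][CH2:1][S@:2](C)=[O:5])cc1>>COC(=O)c1ccc([CH:7]=[CH2:1])cc1.C[S:2][OH:5]` are these: H7-O5 forms, H7-C7 breaks, C1-S2 breaks, S2-O5 drops to a single bond, and C7-C1 rises to a double bond. As drawn, from left to right, this step is a sulfoxide syn elimination. The starting molecule is a benzene ring with two groups para to each other. One is a methyl ester group. The other is a two-carbon chain that ends in a sulfoxide. C7 is the chain carbon joined to the ring, and it bears two hydrogens, one of which is H7. C1 is the next carbon along the chain. It also bears two hydrogens, and it is joined to C7 and to S2. S2 is the stereocentre of the molecule: it bears C1, a methyl group and O5, which is drawn with a double bond to it. C7 and C1 carry no other group beyond the ring, the sulfur and their hydrogens. The reacting atoms lie along one line of connections: H7 on C7, C7 on C1, C1 on S2, S2 on O5. H7 leaves carbon and ends up on O5, the sulfoxide oxygen. S2 parts from C1 and keeps O5 and its methyl group. The ring and the ester group take no part in the bonds that change. Two molecules come out. On the ring there is now a vinyl group, with C7 bearing the ring and one hydrogen, and C1 a methylene end. The other molecule is `C[S:2][OH:5]`, in which S2 holds the methyl group and O5, and O5 now bears the former H7. Barriers from the reactant at its lowest located minimum, in electronic energy, in the gas phase, on geometries optimised at B3LYP-D3(BJ)/def2-SVP. At B3LYP/def2-SVP this step's barrier is 22.4 kcal/mol, at B3LYP-D3(BJ)/def2-SVP 22.8 kcal/mol: a move by +0.4 kcal/mol. For that change the class's median is +0.7 kcal/mol over 48 steps computed alike; eight of ten lie between -0.3 kcal/mol and +1.4 kcal/mol; this step lies inside that span. For a next step of this class computed alike: add the class's median to the barrier at B3LYP/def2-SVP and allow for 1.0 kcal/mol: in eight of ten or more of these steps the sum lay that near the barrier at B3LYP-D3(BJ)/def2-SVP. This step's own sum, 23.1 kcal/mol, misses its barrier at B3LYP-D3(BJ)/def2-SVP by 0.3 kcal/mol: within the allowance; without the median added the miss is 0.4 kcal/mol; this step is one of the 48 steps counted. On the same geometries the more reliable ωB97M-V/def2-TZVP gives this step a barrier of 33.8 kcal/mol.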